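How high is the barrier when the alkene `[CH2:8]=[C:7](C)C` adds across the two ring carbons of `C[c:6]1[n:11][n:9][cH:5][n:2][n:10]1`, and what does the transition state look like?

The forecaster pictured a cycloaddition on seeing the two structures: the ring would act as the diene through C5 and C6, and the double bond would act as the two-atom partner. To fix the names, partner A is `C[c:6]1[n:11][n:9][cH:5][n:2][n:10]1`, which bears N2, C5, C6, N9, N10 and N11, and partner B is `[CH2:8]=[C:7](C)C`, which bears C7 and C8. Partner A is a six-membered ring that runs C5, N9, N11, C6, N10, N2, so C5 and C6 stand opposite each other. C6 carries a methyl group and C5 carries hydrogen. In partner B the double bond joins C7, which carries two methyl groups, to the methylene end C8. In the drawn product C5-C8 and C6-C7 are new bonds, C7-C8 drops to a single bond, and N11-N9 and N10-N2 each rise to a double bond.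

The forecaster reasoned that electrons would flow from the alkene into the nitrogen-rich ring. It reasoned that C8 would be the alkene end richest in electron density and the easier one to reach. The forecaster judged that C5 would be the more electrophilic ring carbon and the more accessible one. The pairing of C6 with C7 was thought to be electronically less favourable because C7 would carry the partial positive charge building up during the attack of C8. The methyl groups on C6 and C7 should also get in each other's way. The forecaster concluded that C5-C8 would be the shorter forming bond at the transition state and that C6-C7 would be the longer one.

For the barrier, the two methyl groups on the alkene should help by raising its donor character. The methyl group on C6 should work against it by making the ring slightly less electron-poor, and the methyl groups around C6-C7 should add repulsion. The forecaster judged that these effects would roughly cancel. The forecaster also expected an early transition state. It reasoned that the forming bonds would be long and that the two partners would stay close to their isolated shapes. It also assumed a strongly exothermic reaction.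

The calculation comes next, and the energy comes first. Barriers are counted from the separated molecules; unless something else is named they are given in electronic energy, in the gas phase, at ωB97X-D/def2-SVP//B3LYP-D3(BJ)/def2-SVP. The barrier in electronic energy above the separated molecules in the gas phase, always with the saddle point and the minima on both sides as optimised at B3LYP-D3(BJ)/def2-SVP, comes to 10.6 kcal/mol at B3LYP-D3(BJ)/def2-SVP, 10.0 kcal/mol at B3LYP-D3(BJ)/6-31G(d), 14.5 kcal/mol at B3LYP-D3(BJ)/def2-TZVP, 14.0 kcal/mol at ωB97X-D/6-311+G(d,p) and 13.4 kcal/mol at ωB97X-D/def2-SVP. The blind forecast of 17.0 kcal/mol for the barrier in electronic energy above the separated molecules at ωB97X-D/def2-SVP//B3LYP-D3(BJ)/def2-SVP in the gas phase lies 3.6 kcal/mol over the calculated value. Over the whole step the calculation has a reaction energy in electronic energy between the separate, relaxed molecules of the two sides at ωB97X-D/def2-SVP//B3LYP-D3(BJ)/def2-SVP in the gas phase that comes to -25.1 kcal/mol. For the cost of reaching the saddle point, the 20.4 kcal/mol of electronic energy to distort partner A, the 12.6 kcal/mol of electronic energy to distort partner B and the electronic interaction energy of -22.4 kcal/mol between them add up to the barrier of 10.6 kcal/mol in electronic energy above the separated molecules at B3LYP-D3(BJ)/def2-SVP in the gas phase.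

Now the geometry of that saddle point. The optimised structure has C5-C8 measuring 2.00 Å at the transition state. The forecast of 2.15 Å for C5-C8 is 0.15 Å longer than the calculated value and counts as a hit. The second new bond comes in with C6-C7 measuring 2.38 Å. The forecast of 2.55 Å for C6-C7 is 0.17 Å longer than the calculated value. The product end of the path has C5-C8 measuring 1.55 Å at the product end of the path and C6-C7 measuring 1.59 Å.

By bond order is meant the Wiberg bond order in the IAO basis, at B3LYP-D3(BJ)/def2-SVP. The transition state carries a C5-C8 bond order of 0.45 at the transition state and a C6-C7 bond order of 0.27. In the ring there stand an N10-N2 bond order of 1.59 and an N11-N9 bond order of 1.59, and the old double bond of partner B shows a C7-C8 bond order of 1.45. C5-C8 has covered 47% of the way to its product bond order, and C6-C7 has covered 29% of the way to its product bond order. On average the two forming bonds stand at 38% of their change in bond order. The two forming bonds have a synchronicity of 0.77 at the transition state. As for the course of the reaction, the path has a single stage. The blind forecast that the transition state would be early holds: the saddle point is early.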